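In `COC(=O)[C@@:3]12[C@@H](C(N)=O)C[C@@H:5]([CH:6]=[CH:1]1)[O:7][C:4]2=O>>COC(=O)[C:3]1=[CH:1][CH:6]=[CH:5]C[C@@H]1C(N)=O.O=[C:4]=[O:7]` two bonds have to break, C3-C4 and C5-O7. The step drawn here, read from left to right, is a retro-Diels-Alder loss of carbon dioxide from the bicyclic adduct of a 2-pyrone and an alkene. The reactant `COC(=O)[C@:3]12[CH:1]=[CH:6][C@H:5](C[C@@H]1C(N)=O)[O:7][C:4]2=O` has two bridgehead atoms, C3 and C5, joined by three bridges of two atoms each. One bridge is C1-C6, drawn as a double bond, with one hydrogen on each of its carbons. The second is the lactone unit: C4, which carries a carbonyl oxygen, and the ring oxygen O7. The third is a saturated pair of carbons, a methine bearing a primary carboxamide group and bonded to C3, and a methylene group bonded to C5. Any two bridges and the bridgeheads make a six-membered ring. C3 is quaternary: it is bonded to C1, to C4, to the carboxamide-bearing methine and to the carbonyl carbon of a methyl ester group. C5 carries one hydrogen and is bonded to C6, to O7 and to the methylene group. Breaking C3-C4 and C5-O7 frees C4 and O7 as carbon dioxide, `O=[C:4]=[O:7]`, in which O7-C4 rises to a double bond. In the other product, `COC(=O)[C:3]1=[CH:1][CH:6]=[CH:5]C[C@@H]1C(N)=O`, C3-C1 and C6-C5 rise to double bonds and C1-C6 drops to a single bond, which gives a six-membered carbocycle with two double bonds joined through C1-C6; C3 is now an alkene carbon bearing the ester group. Barriers from the reactant at its lowest located minimum, in electronic energy, in the gas phase, on geometries optimised at B3LYP-D3(BJ)/def2-SVP. From B3LYP/def2-SVP to B3LYP-D3(BJ)/def2-SVP this step's barrier goes from 27.1 kcal/mol to 26.7 kcal/mol: by -0.4 kcal/mol. Over 244 steps of the class, computed alike, that change has a median of -0.3 kcal/mol; its middle eight tenths run from -0.7 kcal/mol to +0.2 kcal/mol: this step lies inside that span. The class's median move is small, -0.3 kcal/mol, so it is the allowance that counts; what carries over to a next step computed alike is the barrier at B3LYP/def2-SVP plus the class's median, with an allowance of 0.5 kcal/mol, as an estimate of the barrier at B3LYP-D3(BJ)/def2-SVP: eight of ten or more of the counted steps lay inside. With nothing added this step's barrier at B3LYP/def2-SVP lies 0.4 kcal/mol from the one at B3LYP-D3(BJ)/def2-SVP; the class's median brings it to 26.8 kcal/mol, which is 0.1 kcal/mol off: within the allowance. This step is one of the 244 steps counted. B3LYP-D3(BJ)/def2-SVP puts this step's barrier too low: on the same geometries ωB97M-V/def2-TZVP gives 33.9 kcal/mol.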